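I take the reaction as drawn, `C/[CH:4]=[CH:1]/[CH:2]=[CH:6]/CO.FC[CH:3]=[O:5]>>C[C@@H:4]1[CH:1]=[CH:2][C@H:6](CO)[O:5][C@H:3]1CF`, and name the bonds: C4-C3 forms and C6-O5 forms. No atom pair loses its bond outright. C3-O5 drops to a single bond. C4-C1 drops to a single bond, and so does C2-C6. C1-C2 rises to a double bond. C4 carries the methyl group, C6 the hydroxymethyl group and C3 the fluoromethyl group. C4, C3, O5, C6, C2 and C1 then make up a six-membered ring in the product.

The step drawn here, read from left to right, is a hetero-Diels-Alder reaction of a diene with a heterodienophile.

That settles what happens to the atoms. Now the energy. How high is the barrier of this step? Which energy do I mean when I say barrier? What does a change in the kind of energy do to it? What does a change of level do to it?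

I fix my convention: unless the sentence names something else, read every energy as electronic energy at ωB97M-V/def2-TZVP on geometries from B3LYP-D3(BJ)/def2-SVP in the gas phase and every barrier as measured from the separated molecules. On that footing, the calculation gives a 21.0 kcal/mol barrier in electronic energy above the separated molecules at ωB97M-V/def2-TZVP//B3LYP-D3(BJ)/def2-SVP in the gas phase.

I move on one kind of energy at a time. With zero-point energy I reach a 23.9 kcal/mol barrier in electronic energy with zero-point energy above the separated molecules at ωB97M-V/def2-TZVP//B3LYP-D3(BJ)/def2-SVP in the gas phase. As a shift, the barrier, counted from the separated molecules, rises by 2.9 kcal/mol when electronic energy with zero-point energy takes the place of electronic energy at B3LYP-D3(BJ)/def2-SVP in the gas phase. With enthalpy I arrive at a 22.6 kcal/mol barrier in enthalpy above the separated molecules at ωB97M-V/def2-TZVP//B3LYP-D3(BJ)/def2-SVP in the gas phase. Here, the barrier, counted from the separated molecules, rises by 1.6 kcal/mol when enthalpy takes the place of electronic energy at B3LYP-D3(BJ)/def2-SVP in the gas phase.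

The free energy of activation is the difference in Gibbs free energy between the transition state and the reactants in their standard state. In its harmonic form, I write down a 37.8 kcal/mol barrier in free energy (harmonic, 1 atm) above the separated molecules at ωB97M-V/def2-TZVP//B3LYP-D3(BJ)/def2-SVP in the gas phase. Beside that, the barrier, counted from the separated molecules, rises by 16.8 kcal/mol when free energy (harmonic, 1 atm) takes the place of electronic energy at B3LYP-D3(BJ)/def2-SVP in the gas phase.

I change the treatment of the low modes. That brings me to a 38.0 kcal/mol barrier in free energy (low modes after Grimme, 1 atm) above the separated molecules at ωB97M-V/def2-TZVP//B3LYP-D3(BJ)/def2-SVP in the gas phase. As a shift, the barrier, counted from the separated molecules, rises by 17.0 kcal/mol when free energy (low modes after Grimme, 1 atm) takes the place of electronic energy at B3LYP-D3(BJ)/def2-SVP in the gas phase.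

The standard state is my last change of this sort. With the low modes after Grimme, I now have a 36.1 kcal/mol barrier in free energy (low modes after Grimme, 1 M) above the separated molecules at ωB97M-V/def2-TZVP//B3LYP-D3(BJ)/def2-SVP in the gas phase. Here, the barrier, counted from the separated molecules, rises by 15.1 kcal/mol when free energy (low modes after Grimme, 1 M) takes the place of electronic energy at B3LYP-D3(BJ)/def2-SVP in the gas phase. The harmonic form gives me a 35.9 kcal/mol barrier in free energy (harmonic, 1 M) above the separated molecules at ωB97M-V/def2-TZVP//B3LYP-D3(BJ)/def2-SVP in the gas phase. For that one, the barrier, counted from the separated molecules, rises by 14.9 kcal/mol when free energy (harmonic, 1 M) takes the place of electronic energy at B3LYP-D3(BJ)/def2-SVP in the gas phase.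

Now I hold the geometries still and go back to the bare electronic energy. Level after level on the same structures (the saddle point and the minima on both sides, from B3LYP-D3(BJ)/def2-SVP), the barrier in electronic energy above the separated molecules in the gas phase reads 13.4 kcal/mol at B3LYP-D3(BJ)/def2-SVP, 21.9 kcal/mol at B3LYP/6-31G(d), 16.1 kcal/mol at M06-2X/6-31G(d), 20.8 kcal/mol at ωB97X-D/6-311+G(d,p) and 21.0 kcal/mol at ωB97M-V/def2-TZVP.

I take the shifts one at a time. To begin, in electronic energy in the gas phase, the change from B3LYP-D3(BJ)/def2-SVP to B3LYP/6-31G(d)//B3LYP-D3(BJ)/def2-SVP raises the barrier, counted from the separated molecules, by 8.5 kcal/mol. Next, in electronic energy in the gas phase, the change from B3LYP-D3(BJ)/def2-SVP to M06-2X/6-31G(d)//B3LYP-D3(BJ)/def2-SVP raises the barrier, counted from the separated molecules, by 2.7 kcal/mol. Then, in electronic energy in the gas phase, the change from B3LYP-D3(BJ)/def2-SVP to ωB97X-D/6-311+G(d,p)//B3LYP-D3(BJ)/def2-SVP raises the barrier, counted from the separated molecules, by 7.4 kcal/mol.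

Where does the step lead? It leads to `C[C@@H]1C=C[C@H](CO)O[C@H]1CF`.

I find a -20.7 kcal/mol reaction energy in electronic energy between the minima at the two ends of the path at ωB97M-V/def2-TZVP//B3LYP-D3(BJ)/def2-SVP in the gas phase.

I also find a -15.7 kcal/mol reaction energy in electronic energy between the minima at the two ends of the path at B3LYP-D3(BJ)/def2-SVP in the gas phase. The transition state computed for this step is the exo one; the endo one lies lower in energy.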